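`Clc1ccc([NH2:4])cc1.CC(C)=[C:2]=[O:9]`

Trust only what the drawing can prove. N4-C2 forms, a new bond between the nitrogen of the amine and the central carbon of the other molecule, and C2-O9 drops to a single bond. Those two changes are the whole list; no bond is drawn as broken. The reaction as drawn is `Clc1ccc([NH2:4])cc1.CC(C)=[C:2]=[O:9]>>CC(C)=[C:2]([NH2+:4]c1ccc(Cl)cc1)[O-:9]`.

Read it atom by atom. On the left N4 carries two hydrogens, and on the right it still carries two, so no hydrogen has moved. Right of the arrow N4 bears a positive formal charge and O9 a negative one, while neither bears a charge on the left. C2 starts with two double bonds, one to O9 and one to the carbon that holds the two methyl groups, and that second double bond is drawn on both sides. The molecule on the left has a six-membered ring with a chlorine atom on it, and the ring and the chlorine are drawn unchanged on the right.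

As drawn, from left to right, this step is a binding step of an addition of a nitrogen nucleophile to a heterocumulene (the nitrogen binds to the middle carbon and the zwitterion forms).

So what is open? How close do N4 and C2 stand at a given point of the path, where does the transition state lie, how high is it, and what energy separates one end of the path from the other?

Terms before numbers: energies are given in electronic energy at B3LYP-D3(BJ)/ma-def2-SVP (with p functions on hydrogen) in a conductor-like polarizable continuum model of tetrahydrofuran, unless something else is named, and a barrier is counted from the complex of the two partners; the geometries were optimised in that medium too. By bond order is meant the Wiberg bond order in the IAO basis.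

Look at N4-C2 itself: how long is it, and what bond order does it carry? At 23% of the stretch of the path in which the bonds change the electronic energy at B3LYP-D3(BJ)/ma-def2-SVP (with p functions on hydrogen) in a conductor-like polarizable continuum model of tetrahydrofuran is 5.9 kcal/mol above the complex of the two partners, with N4-C2 at 2.56 Å (bond order 0.07).

Where does the transition state lie? The transition state comes at 71% of the stretch of the path in which the bonds change. What does that position amount to? Judged by how far the bond changes have come, the transition state is central. How high is that saddle point? The climb to it comes to a barrier of 8.5 kcal/mol in electronic energy above the complex of the two partners at B3LYP-D3(BJ)/ma-def2-SVP (with p functions on hydrogen) in a conductor-like polarizable continuum model of tetrahydrofuran. Beside that stands a barrier of 10.4 kcal/mol in electronic energy above the complex of the two partners at ωB97M-V/def2-TZVP//B3LYP-D3(BJ)/ma-def2-SVP (with p functions on hydrogen) in a conductor-like polarizable continuum model of tetrahydrofuran.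

Where along the stretch does N4-C2 reach the middle of its change? N4-C2 reaches half of its change at 70% of the stretch of the path in which the bonds change. Does the path break into stages? Along the path the bonds change in one stage.

Back to N4-C2: how long is it further on, and what bond order does it carry? At 99% of the stretch of the path in which the bonds change the electronic energy at B3LYP-D3(BJ)/ma-def2-SVP (with p functions on hydrogen) in a conductor-like polarizable continuum model of tetrahydrofuran is 7.0 kcal/mol above the complex of the two partners, with N4-C2 at 1.66 Å (bond order 0.68). For the whole step, the calculation gives a reaction energy of 6.6 kcal/mol in electronic energy between the minima at the two ends of the path at B3LYP-D3(BJ)/ma-def2-SVP (with p functions on hydrogen) in a conductor-like polarizable continuum model of tetrahydrofuran.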